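Question: which bonds change in the step `CCC(=O)/[C:3](C)=[S+:6]/[O-:1].c1coc([C:7]#[CH:2])n1>>CCC(=O)[C@:3]1(C)[S:6][O:1][C:7](c2ncco2)=[CH:2]1`, how far have they come at the transition state, and how high is its barrier?

Start with the frontier orbitals of the two molecules: partner A is `CCC(=O)/[C:3](C)=[S+:6]/[O-:1]`, which bears O1, C3 and S6, and partner B is `[CH:2]#[C:7]c1ncco1`, which bears C2 and C7. Partner A has the HOMO of partner A at -7.3 eV at B3LYP-D3(BJ)/def2-SVP and the LUMO of partner A at -3.1 eV at B3LYP-D3(BJ)/def2-SVP. Partner B has the HOMO of partner B at -6.8 eV at B3LYP-D3(BJ)/def2-SVP and the LUMO of partner B at -1.3 eV at B3LYP-D3(BJ)/def2-SVP. Which pairing of a filled with an empty orbital has the narrower gap? The gap from the HOMO of partner B to the LUMO of partner A at B3LYP-D3(BJ)/def2-SVP, 3.7 eV, is smaller than the gap from the HOMO of partner A to the LUMO of partner B at B3LYP-D3(BJ)/def2-SVP, 5.9 eV.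

The step drawn here, read from left to right, is a 1,3-dipolar cycloaddition of a sulfine (a thiocarbonyl oxide) to an alkyne. This sulfine has two forms, and this step starts from the one with the larger group on carbon across from the oxygen; its barrier and reaction energy count from that form alone.

Now the structures. C3 carries a methyl group and a propanoyl group and is double-bonded to S6, which holds O1. C7 carries the oxazole ring, and C2 is the terminal alkyne carbon with its hydrogen. Two bonds form, C3-C2 and O1-C7, and a five-membered ring closes through C3, S6, O1, C7 and C2. C3-S6 drops to a single bond, and the triple bond C2-C7 becomes a double bond. Does one new bond run ahead of the other, and how far along is each at the transition state?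

The optimised saddle point has C3-C2 at 2.03 Å and O1-C7 at 2.42 Å at the transition state, with a single imaginary frequency of 458i cm-1. The bond orders are of Wiberg's kind, in the IAO basis and the charges are IAO charges, at B3LYP-D3(BJ)/def2-SVP. The bond order of C3-C2 at the transition state, 0.44, is larger than that of O1-C7, 0.20. The bonds already present in the partners show a bond order of 1.20 for C3-S6 at the transition state, a bond order of 2.38 for C2-C7 and a bond order of 1.20 for S6-O1. In terms of progress, C3-C2 stands at 44% of its change in bond order, and O1-C7 stands at 19% of its change in bond order. Along the path O1-C7 lags behind C3-C2. What kind of path is this, and where on it does the saddle point lie? The path runs in one stage, and the transition state is early.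

Which partner gives up electrons on the way there? Partner B has given up 0.05 e of charge at the transition state, and partner A has taken up 0.05 e of charge at the transition state.

The energies come next. Unless the sentence names something else, read every energy as electronic energy at B3LYP-D3(BJ)/def2-TZVP on geometries from B3LYP-D3(BJ)/def2-SVP in the gas phase and every barrier as measured from the complex of the two partners. How high is the climb? The calculation gives a 27.6 kcal/mol barrier above the complex of the two partners, in electronic energy at B3LYP-D3(BJ)/def2-TZVP//B3LYP-D3(BJ)/def2-SVP in the gas phase.

What does it cost to bend each partner into shape? The electronic distortion energy of partner A at B3LYP-D3(BJ)/def2-SVP in the gas phase, 17.7 kcal/mol, is larger than that of partner B, 9.5 kcal/mol. Counted from the separated molecules, the 17.7 kcal/mol of electronic energy to distort partner A, the 9.5 kcal/mol of electronic energy to distort partner B and the electronic interaction energy of -13.9 kcal/mol between them add up to the barrier of 13.3 kcal/mol in electronic energy above the separated molecules at B3LYP-D3(BJ)/def2-SVP in the gas phase.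

Where does the step end? In the calculation it ends in `CCC(=O)[C@@]1(C)C=C(c2ncco2)OS1`, with a reaction energy that comes to -35.4 kcal/mol between the minima at the two ends of the path, in electronic energy at B3LYP-D3(BJ)/def2-TZVP//B3LYP-D3(BJ)/def2-SVP in the gas phase.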